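What has to be made and broken, bond by bond? Read it off the reaction as drawn: `c1ccc([C:7]([CH:3]=[C:10]=[O:2])=[O:8])cc1.CC(C)[CH:6]=[O:9]>>CC(C)[C@@H:6]1[O:8][C:7](c2ccccc2)=[CH:3][C:10](=[O:2])[O:9]1`. As drawn, from left to right, this step is a [4+2] cycloaddition of an alpha-oxoketene with a carbonyl compound to a 1,3-dioxin-4-one.

Two bonds form, O8-C6 and C10-O9. And which bond breaks outright? None: each pair of atoms joined on the left stays joined on the right. O8-C7 drops to a single bond, C3-C10 drops to a single bond, and C6-O9 drops to a single bond, while C7-C3 rises to a double bond.

Now look at the molecules themselves. What do you have on the left? One partner is a ketene: C10 is double-bonded to both C3 and O2, and C3 carries one hydrogen and is joined to the carbonyl carbon C7. That carbon holds O8 by a double bond and bears a phenyl ring. The other partner is an aldehyde, in which C6 bears O9, a hydrogen and an isopropyl group.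

And on the right? You have one molecule, built on a ring of six atoms. Starting from C6, you meet O8, C7, C3, C10 and O9, and O9 closes back onto C6. Where do the groups stand? The phenyl ring is on C7, and O2 is on C10 as a carbonyl oxygen outside the ring. C6 has its hydrogen and its isopropyl group beside the two ring oxygens, and it is drawn with a defined configuration.

The energies are electronic, in the gas phase; only the level of the energy changes: the geometries are those of B3LYP-D3(BJ)/def2-SVP; by reaction energy is meant the difference between the separate, relaxed molecules of the two sides. The reaction energy of this step is -28.7 kcal/mol at B3LYP/def2-SVP, -34.7 kcal/mol at B3LYP-D3(BJ)/def2-SVP, a shift of -6.0 kcal/mol. Among the 473 steps counted for this class, the median shift is -6.1 kcal/mol, with eight of ten between -7.6 kcal/mol and -4.3 kcal/mol; this step is among those counted and lies inside that span. As to a further step of the class, take 6.1 kcal/mol off its reaction energy at B3LYP/def2-SVP to estimate the one at B3LYP-D3(BJ)/def2-SVP, give or take 1.8 kcal/mol (how far the span above reaches from its median); such a margin covers the move from one level to the other and says nothing of the error left at the second. For this step the rule yields -28.7 kcal/mol less 6.1 kcal/mol, that is -34.8 kcal/mol, where B3LYP-D3(BJ)/def2-SVP gives -34.7 kcal/mol; the difference, 0.1 kcal/mol, is inside the margin.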